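Which bonds have to be made and broken in `F/[CH:1]=[CH:5]/[CH:7]=[CH:9]\[CH:4]=[C:3](\Cl)[CH3:6]>>F[CH2:1]/[CH:5]=[CH:7]\[CH:9]=[CH:4]/[C:3](Cl)=[CH2:6]`? H6-C6 breaks and H6-C1 forms. The hydrogen H6 starts on the methyl carbon C6, which is attached to the chlorine-bearing C3, and ends on C1, the carbon that carries the fluorine. The chain between these two ends has to be rewritten: C6-C3 rises to a double bond, C4-C9 rises to a double bond and C7-C5 rises to a double bond, while C3-C4 drops to a single bond, C9-C7 drops to a single bond and C5-C1 drops to a single bond. The step drawn here, read from left to right, is a [1,7]-sigmatropic hydrogen shift.

What has to be known now? How high is the saddle point on the way from C6 to C1, and what happens to that height when the kind of energy or the method changes? A height needs a convention: the level is ωB97M-V/def2-TZVP//B3LYP-D3(BJ)/def2-SVP in the gas phase and the energies are given in electronic energy, unless something else is named; a barrier is counted from the reactant at its lowest located minimum. On these terms the calculation finds a barrier of 32.3 kcal/mol in electronic energy above the reactant at its lowest located minimum at ωB97M-V/def2-TZVP//B3LYP-D3(BJ)/def2-SVP in the gas phase.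

What does that figure leave out? Zero-point energy is the energy of vibration that a molecule keeps even in its lowest vibrational state. Counting that term brings a barrier of 29.8 kcal/mol in electronic energy with zero-point energy above the reactant at its lowest located minimum at ωB97M-V/def2-TZVP//B3LYP-D3(BJ)/def2-SVP in the gas phase. As a shift, going from electronic energy to electronic energy with zero-point energy at B3LYP-D3(BJ)/def2-SVP in the gas phase lowers the barrier, counted from the reactant at its lowest located minimum, by 2.5 kcal/mol.

Enthalpy is the next kind to ask about, and it comes to a barrier of 28.8 kcal/mol in enthalpy above the reactant at its lowest located minimum at ωB97M-V/def2-TZVP//B3LYP-D3(BJ)/def2-SVP in the gas phase. Seen as a shift, going from electronic energy to enthalpy at B3LYP-D3(BJ)/def2-SVP in the gas phase lowers the barrier, counted from the reactant at its lowest located minimum, by 3.5 kcal/mol.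

And the free energy? Its harmonic form stands at a barrier of 31.5 kcal/mol in free energy (harmonic, 1 atm) above the reactant at its lowest located minimum at ωB97M-V/def2-TZVP//B3LYP-D3(BJ)/def2-SVP in the gas phase. As a shift, going from electronic energy to free energy (harmonic, 1 atm) at B3LYP-D3(BJ)/def2-SVP in the gas phase moves the barrier, counted from the reactant at its lowest located minimum, by 0.8 kcal/mol, which counts as about the same.

Does the treatment of the low modes matter? With that treatment the calculation has a barrier of 31.1 kcal/mol in free energy (low modes after Grimme, 1 atm) above the reactant at its lowest located minimum at ωB97M-V/def2-TZVP//B3LYP-D3(BJ)/def2-SVP in the gas phase. Here, going from electronic energy to free energy (low modes after Grimme, 1 atm) at B3LYP-D3(BJ)/def2-SVP in the gas phase lowers the barrier, counted from the reactant at its lowest located minimum, by 1.2 kcal/mol.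

The standard state is still open. Changing it in the harmonic treatment leaves a barrier of 31.5 kcal/mol in free energy (harmonic, 1 M) above the reactant at its lowest located minimum at ωB97M-V/def2-TZVP//B3LYP-D3(BJ)/def2-SVP in the gas phase. Changing it with the low modes treated after Grimme leaves a barrier of 31.1 kcal/mol in free energy (low modes after Grimme, 1 M) above the reactant at its lowest located minimum at ωB97M-V/def2-TZVP//B3LYP-D3(BJ)/def2-SVP in the gas phase.

One question remains on the method: what do other levels say on the very same structures? On the geometries optimised at B3LYP-D3(BJ)/def2-SVP, the saddle point's and those of the minima on both sides, the barrier in electronic energy above the reactant at its lowest located minimum in the gas phase comes to 26.6 kcal/mol at B3LYP-D3(BJ)/def2-SVP, 30.8 kcal/mol at M06-2X/6-31G(d), 31.4 kcal/mol at M06-2X/def2-TZVP and 32.3 kcal/mol at ωB97M-V/def2-TZVP. Taken singly, going from B3LYP-D3(BJ)/def2-SVP to M06-2X/6-31G(d)//B3LYP-D3(BJ)/def2-SVP, in electronic energy in the gas phase, raises the barrier, counted from the reactant at its lowest located minimum, by 4.2 kcal/mol. Likewise, going from B3LYP-D3(BJ)/def2-SVP to M06-2X/def2-TZVP//B3LYP-D3(BJ)/def2-SVP, in electronic energy in the gas phase, raises the barrier, counted from the reactant at its lowest located minimum, by 4.8 kcal/mol.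

Where does the hydrogen's move lead? The step has a reaction energy in electronic energy between the minima at the two ends of the path at B3LYP-D3(BJ)/def2-SVP in the gas phase that comes to 5.3 kcal/mol. It also has a reaction energy in electronic energy between the minima at the two ends of the path at ωB97M-V/def2-TZVP//B3LYP-D3(BJ)/def2-SVP in the gas phase that comes to 3.6 kcal/mol.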